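Which bonds have to be made and broken in `C[C:6]#[N+:5][CH-:7][C:8](C1OCCO1)=[CH2:2]>>C[C:6]1=[N:5][CH:7]=[C:8](C2OCCO2)[CH2:2]1`, and what stands on each side of this step?

The step drawn here, read from left to right, is a 1,5-electrocyclisation of a C-vinyl nitrile ylide.

One bond has to be made, C6-C2, and no bond drawn in the reactant is lost. Three drawn bonds change their order in the same step: C8-C2 drops to a single bond, C7-C8 rises to a double bond, and C6-N5 is drawn triple on the left and double on the right. Each side is a single molecule, and both sides contain the same atoms. The reactant is an open chain, neutral overall, with two formal charges: a positive one on N5 and a negative one on C7. C6 and C2 are the two ends of the five-atom stretch C6, N5, C7, C8, C2, and the new bond joins those ends. C6 carries a methyl group and no hydrogen. C2 is a methylene end with two hydrogens, and C7 bears one hydrogen. C8 carries a dioxolane ring, attached through the carbon between its two oxygens. The product is a five-membered ring of four carbons and one nitrogen, made up of those same five atoms, and it has no formal charges.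

Both reaction energies are differences between the reactant and the product, each at its lowest located minimum, product side less reactant side; a single level serves throughout, B3LYP-D3(BJ)/def2-SVP in the gas phase, for geometries and harmonic frequencies too; the class is one in which one molecule becomes another.

This step has an electronic reaction energy of -42.1 kcal/mol; with zero-point energy it stands at -40.4 kcal/mol: a correction of +1.7 kcal/mol.

The correction is a change in zero-point energy, the energy that every vibration keeps even at absolute zero: no molecule is gained or lost here, so the correction reflects stiffer or softer vibrations, not more or fewer of them.

Over 14,077 computed steps of every class in which one molecule becomes another (up to 26 non-hydrogen atoms), the corrections have their median at 0.0 kcal/mol; -0.9 kcal/mol to +1.8 kcal/mol holds four in five; for any such step of a class not counted here the electronic reaction energy stands as the estimate; margin 1.8 kcal/mol.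

Set apart as this class, 99 counted steps show a median correction of +1.9 kcal/mol, with +1.6 kcal/mol to +2.1 kcal/mol for four in five; this step's own correction lies inside that range.

For a further step of the class: add 1.9 kcal/mol to its electronic reaction energy to obtain the one with zero-point energy; margin 0.3 kcal/mol, that range's farthest reach from its median; it is the correction's spread that the margin measures: how accurate the reaction energy is at this level is another matter.

Worked on this step, the rule by the count of molecules keeps -42.1 kcal/mol; computed: -40.4 kcal/mol; 1.7 kcal/mol apart, inside the count's margin of 1.8 kcal/mol.

By the class's rule the estimate is -42.1 kcal/mol plus 1.9 kcal/mol, or -40.2 kcal/mol: a gap of 0.2 kcal/mol to the computed -40.4 kcal/mol, inside that rule's margin of 0.3 kcal/mol; of the two the class's rule lands nearer. With the geometries unchanged, a better level, ωB97M-V/def2-TZVP, gives this step an electronic reaction energy of -51.5 kcal/mol.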